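Look at what is drawn, and start with the groups on and beside the reacting atoms: `C/[CH:6]=[N:5]\N.C=[C:1](C)[NH2:8]>>C=[C:1](C)[N:5](N)[C@@H:6](C)[NH2:8]`. In this step, as in every member of its class, two carbon-nitrogen bonds form, a carbon-nitrogen bond breaks and a carbon-nitrogen double bond becomes a single bond; the members are steps that start from two molecules, all from a public data set and recomputed here. Membership goes by the changing bonds and by which of them share an atom, not by what else the molecules bear; the largest member has 10 non-hydrogen atoms. What are the two molecules, then? The one on the left is a hydrazone: C6 carries a methyl group and a hydrogen and is joined by a double bond to N5, and N5 carries an amino group. The other is an enamine: C1 carries a methyl group, is joined by a double bond to a methylene end, and has N8, the nitrogen of an amino group, as its third neighbour. Which atoms change partners? Take N8 to begin with. The bond C1-N8 breaks, and N8 gains C6 as its new neighbour in the new bond N8-C6. Now take N5. The new bond C1-N5 forms, and C6-N5 drops to a single bond. Where do the reacting atoms stand at the saddle point? There C1, N8, C6 and N5 form a ring of four atoms. And what is new in the product? C6 is now a stereocentre, as drawn, bearing N8, N5, its methyl group and its hydrogen. N5 now bears C1 and C6 through single bonds, beside its amino group. C1 now bears N5 where N8 stood. B3LYP-D3(BJ)/def2-SVP for energies, geometries and harmonic frequencies alike, ideal gases at 298.15 K and 1 atm each; in this class two molecules meet at the saddle point, and barriers count from the separated molecules. Zero-point energy, thermal enthalpy and entropy all change on the way up; the first two changes, and minus the temperature times the third, make the electronic barrier a free energy of activation. This step has an electronic barrier of 68.6 kcal/mol; in free energy it stands at 82.4 kcal/mol: a correction of +13.8 kcal/mol. At the saddle point the two partners travel and tumble as one body; the free motion that is lost shows in the entropy term, +13.5 kcal/mol by itself. +13.9 kcal/mol is the median correction over 102 of the class's steps, and +12.0 kcal/mol to +15.1 kcal/mol holds four in five of them; the step told here lies inside that range. On a further step of the class add 13.9 kcal/mol to the electronic barrier and keep a margin of 1.9 kcal/mol: that held in at least four of five counted steps. Tried on this step: 68.6 kcal/mol and 13.9 kcal/mol add up to 82.5 kcal/mol; the calculation gives 82.4 kcal/mol: 0.1 kcal/mol off, inside the margin.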